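`C[S@:8]([CH2:4][C:3](Cl)=[CH2:6])=[N:7]C(=O)c1cccc(Cl)c1`

Note to self, start at the reacting atoms: S8 carries a methyl group, the methylene carbon C4 and N7, while N7 carries a meta-chlorobenzoyl group, all in `C[S@:8]([CH2:4][C:3](Cl)=[CH2:6])=[N:7]C(=O)c1cccc(Cl)c1>>C[S:8][N:7](C(=O)c1cccc(Cl)c1)[CH2:6][C:3](Cl)=[CH2:4]`. The step drawn here, read from left to right, is a [2,3] rearrangement of an allyl sulfilimine to an N-allyl sulfenamide.

The reactant is a sulfilimine, with the sulfur-nitrogen bond drawn double and the configuration at S8 marked in the drawing. N7 has two neighbours in this structure: S8 and the carbonyl carbon of the acyl group. On the other side of S8 sits a chlorinated allyl chain: C4 is joined to C3, C3 bears the chlorine, and C3 is drawn double to the terminal methylene C6. The two ends of that chain are the carbons that matter, C4 on sulfur and C6 free.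

Now the bond changes. The C4-S8 bond breaks, and the C6-N7 bond forms between the free methylene end and the nitrogen. Inside the chain, C3-C4 rises to a double bond and C6-C3 drops to a single bond. The sulfur-nitrogen bond goes from drawn double to drawn single.

What is new in `[CH2:4]=[C:3](Cl)[CH2:6][N:7]([S:8]C)C(=O)c1cccc(Cl)c1`: N7 bears three groups, namely the acyl group, a methylthio sulfur S8 and the methylene C6. S8 has two neighbours, its methyl group and N7, and its stereo mark is gone. C4 is the new terminal methylene.

Counted from the reactant at its lowest located minimum: electronic energies, gas phase, geometries from B3LYP-D3(BJ)/def2-SVP throughout. This step's barrier reads 15.3 kcal/mol at B3LYP-D3(BJ)/def2-SVP and 26.4 kcal/mol at ωB97M-V/def2-TZVP, a move by +11.1 kcal/mol. The moves of 70 steps computed alike in its class have the median +10.6 kcal/mol; eight of ten moves range from +9.0 kcal/mol to +12.0 kcal/mol: this step lies inside that span. For a next step computed alike, put the ωB97M-V/def2-TZVP barrier at the B3LYP-D3(BJ)/def2-SVP barrier plus the class's median, allowance 1.6 kcal/mol: in eight of ten cases or more a counted step stayed within the allowance. The bare distance between this step's two barriers is 11.1 kcal/mol; counting the median in, the sum is 25.9 kcal/mol, the distance 0.5 kcal/mol: within the allowance. This step does not belong to the 70 steps counted.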